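At the reactant end of the path two molecules stand side by side, and no bond has yet begun to change. The reaction as drawn is `C=C(C)[C:7](O)([OH:9])[CH3:1].[H]/[N:6]=[N:8]/[H]>>C=C(C)[C:7](O)=[O:9].[NH2:6][NH:8][CH3:1]`. One partner, `C=C(C)[C:7]([CH3:1])(O)[OH:9]`, carries four groups on C7: the methyl carbon C1, the hydroxyl oxygen O9 with its hydrogen H9, a second hydroxyl group and an alkenyl group. The other partner, `[H]/[N:6]=[N:8]/[H]`, is diazene, with N6 and N8 joined by a double bond and one hydrogen on each nitrogen.

Setting the two sides of the equation against each other shows what has to happen. H9 sits on O9 in the reactant and on N6 in `[CH3:1][NH:8][NH2:6]`: H9-O9 breaks and N6-H9 forms. C1 is bonded to C7 on the left and to N8 on the right: C1-C7 breaks and C1-N8 forms. Two bonds thus form and two break. C7-O9 rises to a double bond. N8-N6 drops to a single bond. The second hydroxyl group and the alkenyl group stay as drawn, and they end up in `C=C(C)[C:7](=[O:9])O`. At the transition state the reacting atoms form a ring of six atoms, running from C1 through C7, O9, H9, N6 and N8 back to C1, and each of its six sides is one of the bonds that change.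

This leaves three questions. Where along the path does the transition state lie? How high is it? And do the bonds change together or one after the other?

Energies are given in electronic energy at B3LYP-D3(BJ)/def2-SVP in the gas phase, unless something else is named, and a barrier is counted from the complex of the two partners. Throughout, by bond order is meant the Wiberg bond order in the IAO basis, by charge the IAO charge.

The atoms to watch are H9, placed between O9 and N6, and C1, placed between C7 and N8. 25% into the stretch of the path in which the bonds change, the electronic energy at B3LYP-D3(BJ)/def2-SVP in the gas phase stands at 48.3 kcal/mol above the complex of the two partners; N6-H9 is 1.47 Å long (bond order 0.25), C1-N8 is 2.47 Å long (0.07), H9-O9 is 1.01 Å long (0.63), C1-C7 is 1.97 Å long (0.79).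

The next place to look is the saddle point itself, with the same four bonds in view. The transition state lies at 41% of the stretch of the path in which the bonds change, and judged by how far the bond changes have come, the transition state is central. There, 41% into the stretch of the path in which the bonds change, the electronic energy at B3LYP-D3(BJ)/def2-SVP in the gas phase stands at 64.1 kcal/mol above the complex of the two partners; N6-H9 is 1.09 Å long (bond order 0.69), C1-N8 is 2.37 Å long (0.32), H9-O9 is 1.50 Å long (0.20), C1-C7 is 2.17 Å long (0.46).

For the height of this saddle point the calculation gives a barrier in electronic energy above the complex of the two partners at B3LYP-D3(BJ)/def2-SVP in the gas phase that comes to 64.1 kcal/mol, and beside it stands a barrier in electronic energy above the complex of the two partners at ωB97M-V/def2-TZVP//B3LYP-D3(BJ)/def2-SVP in the gas phase that comes to 74.9 kcal/mol.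

The remaining question concerns the sequence of the four bonds. Along the path the bonds change in one stage. Within that stage, along the path N6-H9 changes before C1-N8, and along the path C1-N8 lags behind H9-O9. Each bond can be given its own place on the path. N6-H9 reaches half of its change at 32% of the stretch of the path in which the bonds change, and C1-N8 reaches half of its change at 52% of that stretch. For the two bonds at C1, at the transition state, C1-C7 is further along than C1-N8.

Beyond the saddle point, the four bonds are worth reading once again, with C1 and H9 in view at their new partners N8 and N6. 99% into the stretch of the path in which the bonds change, the electronic energy at B3LYP-D3(BJ)/def2-SVP in the gas phase stands at 4.7 kcal/mol above the complex of the two partners; N6-H9 is 1.02 Å long (bond order 0.86), C1-N8 is 1.59 Å long (0.97), H9-O9 is 1.79 Å long (0.06), C1-C7 is 2.68 Å long (0.01).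

At 99% of that stretch the path is not yet at its end: the energy there lies 33.1 kcal/mol above the minimum at the product end of the path. For the whole path there is a reaction energy in electronic energy between the minima at the two ends of the path at B3LYP-D3(BJ)/def2-SVP in the gas phase that comes to -28.4 kcal/mol.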